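How many ways can these two molecules close a ring, and what does each way look like on the road there?

Let us start with what all the ways share. Every path begins from the same two molecules, the diene `CO/[CH:2]=[CH:4]/[CH:1]=[CH2:9]` and the dienophile `CC(=O)OC[CH:3]=[O:5]`, whose carbonyl group joins C3 and O5. What differs is which end of the diene meets which end of that carbonyl group. In the ortho pairing, drawn as `CO/[CH:2]=[CH:4]/[CH:1]=[CH2:9].CC(=O)OC[CH:3]=[O:5]>>CO[C@H:2]1[CH:4]=[CH:1][CH2:9][O:5][C@H:3]1COC(C)=O`, C2-C3 and C9-O5 form. In the meta pairing, drawn as `CO/[CH:2]=[CH:4]/[CH:1]=[CH2:9].CC(=O)OC[CH:3]=[O:5]>>CO[C@@H:2]1[CH:4]=[CH:1][CH2:9][C@H:3](COC(C)=O)[O:5]1`, C9-C3 and C2-O5 form. Either way two new bonds close a ring of six atoms, C4-C1 rises to a double bond, and C2-C4, C1-C9 and C3-O5 each drop to a single bond.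

Look now at where the substituents land. In the ortho products C2, which carries the methoxy group, is bonded directly to C3, which carries the acetoxymethyl group. In the meta products O5 stands between C2 and C3, and C2 carries two oxygens.

Each pairing then divides once again, into an endo path and an exo path. The ortho pairing gives `CO[C@H:2]1[CH:4]=[CH:1][CH2:9][O:5][C@H:3]1COC(C)=O` by the endo path and `CO[C@H:2]1[CH:4]=[CH:1][CH2:9][O:5][C@@H:3]1COC(C)=O` by the exo path, two products that differ in the drawn configuration at C3. The meta pairing gives `CO[C@@H:2]1[CH:4]=[CH:1][CH2:9][C@H:3](COC(C)=O)[O:5]1` by the endo path and `CO[C@H:2]1[CH:4]=[CH:1][CH2:9][C@H:3](COC(C)=O)[O:5]1` by the exo path, and these differ at C2. That makes four paths from one pair of molecules.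

Three questions are open. What does each transition state look like? What barrier does each path have? And what goes along with the barrier?

Take the geometries one at a time, and hold the energies back until all four stand in front of you. The optimised structure of the ortho pairing's endo route shows C2-C3 at 2.06 Å and C9-O5 at 1.97 Å at the transition state of the endo ortho path. To say how far a bond has come we need a measure, and by bond order is meant the Wiberg bond order in the IAO basis, at B3LYP-D3(BJ)/def2-SVP. On average the two forming bonds stand at 44% of their change in bond order at the transition state of the endo ortho path. Its exo partner has C2-C3 at 2.09 Å and C9-O5 at 1.94 Å at the transition state of the exo ortho path, and on average the two forming bonds stand at 44% of their change in bond order. Moving to the other pairing, the computed structure holds C9-C3 at 1.99 Å and C2-O5 at 2.20 Å at the transition state of the endo meta path, and on average the two forming bonds stand at 36% of their change in bond order. The fourth path comes with C9-C3 at 1.99 Å and C2-O5 at 2.20 Å at the transition state of the exo meta path, and on average the two forming bonds stand at 38% of their change in bond order.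

Now for the energies, all counted from one common zero. Unless the sentence names something else, read every energy as electronic energy at ωB97M-V/def2-TZVP on geometries from B3LYP-D3(BJ)/def2-SVP in the gas phase and every barrier as measured from the separated molecules. In rising order of the barrier in electronic energy above the separated molecules at ωB97M-V/def2-TZVP//B3LYP-D3(BJ)/def2-SVP in the gas phase: the endo meta path, 16.1 kcal/mol; the exo meta path, 17.3 kcal/mol; the endo ortho path, 25.8 kcal/mol; the exo ortho path, 29.6 kcal/mol. Within the meta pairing, the endo meta path is favoured over the exo meta path, of the paths computed, and the barrier in electronic energy above the separated molecules at ωB97M-V/def2-TZVP//B3LYP-D3(BJ)/def2-SVP in the gas phase of the exo meta path lies 1.2 kcal/mol above that of the endo meta path. Across the four paths the calculation spans a range of 13.5 kcal/mol between the lowest and the highest value of the barrier in electronic energy above the separated molecules at ωB97M-V/def2-TZVP//B3LYP-D3(BJ)/def2-SVP in the gas phase in the series.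

What about the products at the far end of each path? In rising order of the reaction energy in electronic energy between the separate, relaxed molecules of the two sides at ωB97M-V/def2-TZVP//B3LYP-D3(BJ)/def2-SVP in the gas phase: the exo meta path, -33.0 kcal/mol; the endo meta path, -31.2 kcal/mol; the exo ortho path, -24.2 kcal/mol; the endo ortho path, -22.8 kcal/mol.

Back to the transition states, one question at a time. How evenly do the two new bonds grow on each path? In rising order of the synchronicity at the transition state: the endo meta path, 0.63, and the exo meta path, 0.64, about the same; the endo ortho path, 0.95, and the exo ortho path, 0.98, about the same. Which bond has come further? At the transition state of the exo ortho path, C2-C3 and C9-O5 are about equally far along. At the transition state of the endo meta path, C2-O5 is less advanced than C9-C3, and C9-C3 is further along than C2-O5 at the transition state of the exo meta path.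

Where along its path does each transition state stand? The transition state of the endo ortho path is central, and the transition state of the exo ortho path is central. In the other pairing, the transition state of the endo meta path is early, and the transition state of the exo meta path is early.

Finally, does the mean share of bond order made at the transition state go with the barrier here?

Among the four paths, in every pair that differs in both, the lower barrier in electronic energy above the separated molecules at ωB97M-V/def2-TZVP//B3LYP-D3(BJ)/def2-SVP in the gas phase goes with the smaller mean share of their change in bond order that the two forming bonds have made at the transition state; in two further pairs the barrier differs though that share does not.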